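In `O[CH3:2].C=[C:5](C)[NH:7]N>>C=[C:5](C)[CH2:2]O.N[NH2:7]`, the bonds to be made are C2-C5 and H2-N7, and the bonds to be broken are C2-H2 and N7-C5. Sorted by what happens to the bonds, this step stands with steps that start from two molecules, from a public data set, recomputed at one level, in which likewise a carbon-carbon bond forms, a hydrogen-nitrogen bond forms, a carbon-hydrogen bond breaks and a carbon-nitrogen bond breaks. Membership goes by the changing bonds and by which of them share an atom, not by what else the molecules bear; the largest member has 10 non-hydrogen atoms.

What does each molecule bring to these bonds? `[CH3:2]O` is methanol: C2 is its carbon, bearing a hydroxyl group and three hydrogens, of which H2 is the reacting one. `C=[C:5](C)[NH:7]N` is a hydrazine with a substituted vinyl group on one nitrogen: N7 bears one hydrogen, the terminal amino group and C5, and C5 bears a methyl group and a double bond to a methylene end.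

Which atoms make up the ring at the saddle point? The reacting atoms form a ring of four atoms there, in the order C2, H2, N7, C5.

What is new in the products? In `C=[C:5](C)[CH2:2]O` the new C2-C5 bond links the hydroxyl-bearing carbon to the alkene carbon: C2 now bears C5 where it bore H2, and C5 now bears C2 where it bore N7. In `N[NH2:7]`, hydrazine, N7 now bears the former H2 where it bore C5, and each nitrogen carries two hydrogens.

In this class two molecules meet at the saddle point; level, geometries and harmonic frequencies: B3LYP-D3(BJ)/def2-SVP, gas phase; both barriers count from the separated molecules. The energy that vibrations keep at absolute zero, the zero-point energy, differs between starting point and saddle point: that difference is added to the electronic barrier. A correction of -0.7 kcal/mol leads from this step's barrier of 76.3 kcal/mol in electronic energy to 75.6 kcal/mol with zero-point energy. Counted over 130 of the class's steps, the correction has a median of -1.6 kcal/mol; the middle four fifths reach from -2.6 kcal/mol to -0.4 kcal/mol; the step told here lies inside that range. The rule to carry over: electronic barrier less 1.6 kcal/mol gives the barrier with zero-point energy, within 1.2 kcal/mol for at least four in five counted steps. Checked on this step itself: 74.7 kcal/mol from the rule, 75.6 kcal/mol from the calculation, a distance of 0.9 kcal/mol, inside the margin.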